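Which bonds form and which break, and between which atoms, in the step `C[C:5]1=[CH:6][CH:11]=[C:7](c2ccccn2)[CH2:8][CH2:12]1.Cl[C:13]#[CH:1]>>C[c:5]1[cH:6][cH:11][c:7](-c2ccccn2)[cH:8][cH:12]1.Cl[CH:13]=[CH2:1]`?

On the left side, groups stand next to the reacting carbons: C8 is bonded to C7, which carries a pyridine ring through the ring carbon beside its nitrogen, and C12 is bonded to C5, which carries a methyl group. In the second molecule of that side, chlorine sits on C13 and one hydrogen sits on C1.

The step drawn here, read from left to right, is a transfer of two hydrogens from a cyclohexadiene to an alkyne, drawn as one step.

The ring of `C[C:5]1=[CH:6][CH:11]=[C:7](c2ccccn2)[CH2:8][CH2:12]1` has six atoms. C5 and C6 are joined by a double bond, C11 and C7 by another, and C6-C11 is the single bond between these two. C8 and C12 are methylene carbons that are bonded to each other; H8 is on C8 and H12 is on C12. The partner `[CH:1]#[C:13]Cl` is a chloroalkyne whose triple bond is C1-C13.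

H8 passes from C8 to C1: C8-H8 breaks and H8-C1 forms. H12 passes from C12 to C13: C12-H12 breaks and H12-C13 forms. Each alkyne carbon thus receives one hydrogen, and each methylene carbon gives one up.

On the right side, `C[c:5]1[cH:6][cH:11][c:7](-c2ccccn2)[cH:8][cH:12]1` has a benzene ring, with the methyl group on C5 and the pyridine ring on C7, para to each other. C8-C12 gains double-bond character, as do C8-C7, C12-C5 and C6-C11. C5-C6 and C11-C7, the double bonds of the diene, become bonds of that benzene ring.

The other product, `[CH2:1]=[CH:13]Cl`, is vinyl chloride. C1-C13 is a double bond there, C13 carries chlorine and the former H12, and C1 is a methylene end with its original hydrogen and the former H8.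

The comparison is of electronic energies in the gas phase; both levels are run on one set of geometries, from B3LYP-D3(BJ)/def2-SVP; a reaction energy is the difference between the separate, relaxed molecules of the two sides.

The reaction energy of this step is -57.4 kcal/mol at B3LYP-D3(BJ)/def2-SVP, -56.7 kcal/mol at B3LYP-D3(BJ)/def2-TZVP: the reaction energy shifts by +0.7 kcal/mol.

Among the 46 steps counted for this class, the median shift is +0.9 kcal/mol and eight of ten fall between +0.6 kcal/mol and +1.4 kcal/mol; among those counted, this step lies inside that span.

For a further step in this class, add 0.9 kcal/mol to the value at B3LYP-D3(BJ)/def2-SVP, and the result estimates that step's reaction energy at B3LYP-D3(BJ)/def2-TZVP, allowing 0.5 kcal/mol, that span's farthest reach from its median; what the margin covers is the shift's spread among the counted steps, not the error of either level; in this class the margin exceeds half of the median shift (0.5 kcal/mol against 0.9 kcal/mol): eight of ten counted steps shift the same way, by anything from +0.6 kcal/mol to +1.4 kcal/mol, so the rule gives the direction rather than the size.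

For this step the rule yields -57.4 kcal/mol plus 0.9 kcal/mol, that is -56.5 kcal/mol, against -56.7 kcal/mol at B3LYP-D3(BJ)/def2-TZVP; the difference, 0.2 kcal/mol, is inside the margin; without the median shift the two values lie 0.7 kcal/mol apart.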